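The reaction is `C[C-:6]=[N+:1]=[CH:9][NH:3][CH:2](C)C>>[H]/[N:3]=[CH:9]/[N:1]=[C:6](/C)[CH:2](C)C`. How high is the barrier, and which of the two bonds that form and break, C2-C6 or C2-N3, is further along at the transition state? The convention for the answer is this: barriers are counted from the reactant as the data set optimised it on its own; unless something else is named they are given in electronic energy, in the gas phase, at B3LYP-D3/TZVP. The RGD1 data set gives the energies, at B3LYP-D3/TZVP; ours, on the set's geometries, are the bond orders and charges, at B3LYP-D3(BJ)/def2-SVP; the set assigned the saddle point to this reaction with a trained classifier, and it reports no path followed from it at a DFT level.

Which bonds change? In the reactant `C[C-:6]=[N+:1]=[CH:9][NH:3][CH:2](C)C` the isopropyl carbon C2 is bonded to N3, which also bears a hydrogen. C6 carries a formal negative charge and its neighbour N1 a formal positive one. In the product `[H]/[N:3]=[CH:9]/[N:1]=[C:6](/C)[CH:2](C)C` no formal charges are drawn, and C2 is bonded to C6. So C2-C6 forms and C2-N3 breaks. C9-N3 rises to a double bond, and C9-N1 drops to a single bond.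

What kind of transition state is this? The isopropyl group is handed from N3 to C6 within one molecule. The atoms C2, N3, C9, N1 and C6 make up a ring of five at the saddle point.

What would one expect for the barrier? The forecaster pictured a displacement at C2 by the carbanion carbon, with N3 as the leaving group. It reasoned that the small ring would keep the attack from being collinear with the departing nitrogen. The forecaster thought that a secondary carbon and a poor leaving group would add to the cost. It argued that a very nucleophilic carbanion and a large driving force should work the other way.

What does the calculation give for the energies? It gives a 52.3 kcal/mol barrier in electronic energy at B3LYP-D3/TZVP in the gas phase (above the reactant as the data set optimised it on its own). On the barrier height: the blind forecast of 33.0 kcal/mol for the barrier in electronic energy at B3LYP-D3/TZVP in the gas phase (above the reactant as the data set optimised it on its own) was 19.3 kcal/mol too low. For the balance between the two sides the calculation gives a reaction energy in electronic energy at B3LYP-D3/TZVP in the gas phase (between the molecules of the two sides, each as the data set optimised it on its own) that comes to -36.1 kcal/mol. For the way back it gives a reverse barrier in electronic energy at B3LYP-D3/TZVP in the gas phase (above the product as the data set optimised it on its own) that comes to 88.4 kcal/mol.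

How long are the two bonds at the saddle point? The forecaster expected the driving force to make the transition state somewhat early. It reasoned that the breaking bond would be only moderately stretched, and that the forming bond would be the longer of the two. The forecaster thought that the methyl group on C6 would enlarge the forming distance a little.

The calculation gives 2.60 Å for C2-C6 and 2.15 Å for C2-N3 at the transition state. On the forming bond: the forecast of 2.20 Å for C2-C6 was 0.40 Å too short. On the breaking bond: the forecast of 2.02 Å for C2-N3 was 0.13 Å too short, which counts as a hit.

How far has each bond come in bond order? A word on the quantities is needed here: the bond orders are of Wiberg's kind, in the IAO basis and the charges are IAO charges, at B3LYP-D3(BJ)/def2-SVP on the data set's geometries. The saddle point shows a bond order of 0.34 for C2-C6 at the transition state and a bond order of 0.41 for C2-N3. On each bond's share of its change: C2-C6 stands at 34% of its change in bond order, and C2-N3 stands at 59% of its change in bond order. On the two compared: at the transition state, C2-N3 is further along than C2-C6.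

What of the two bonds in the ring that only change their order? The calculation gives a bond order of 1.55 for C9-N3 at the transition state and a bond order of 1.30 for C9-N1.

Where does the saddle point stand between the two sides? By the bond orders, on average the two forming and breaking bonds stand at 47% of their change in bond order, and the saddle point is central.

The answer: a barrier of 52.3 kcal/mol in electronic energy at B3LYP-D3/TZVP in the gas phase (above the reactant as the data set optimised it on its own); C2-N3 further along than C2-C6 at the transition state.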